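Bonds to make in `CO/[CH:4]=[CH:6]/[CH:1]=[CH2:7].O=[N+]([O-])[C:5]1=[CH:9]CCC1>>CO[C@@H:4]1[CH:6]=[CH:1][CH2:7][C@:5]2([N+](=O)[O-])CCC[C@H:9]12`: C7-C5 and C4-C9. Nothing is drawn as coming apart altogether. C7-C1 drops to a single bond, C6-C4 drops to a single bond and C5-C9 drops to a single bond, while C1-C6 rises to a double bond.

Reading the partners off the structures: the open chain `[CH2:7]=[CH:1]/[CH:6]=[CH:4]/OC` runs C7, C1, C6, C4, with double bonds at C7-C1 and C6-C4 and a methoxy group on C4. The other partner, `O=[N+]([O-])[C:5]1=[CH:9]CCC1`, is a five-membered ring with its double bond at C5-C9 and a nitro group on C5. C5 carries no hydrogen and C9 carries one. In `CO[C@@H:4]1[CH:6]=[CH:1][CH2:7][C@:5]2([N+](=O)[O-])CCC[C@H:9]12` a new six-membered ring runs C4, C6, C1, C7, C5, C9, and it shares C5-C9 with the old five-membered ring. The methoxy group stays on C4, the nitro group stays on C5, and C9 stands between those two carbons. The product is drawn with defined stereocentres at C4, C5 and C9.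

As drawn, from left to right, this step is a Diels-Alder reaction. The ring that holds the reacting double bond sits under the diene's two inner atoms, and the group on that ring's reacting carbon points away from them.

Now the number itself. One saddle point can be quoted as several barriers, all correct. How high is this one? How far does the figure move when the structures stay put and only the energy method changes? And where does the step end up?

The convention comes first: unless something else is named, an energy here is an electronic energy at ωB97M-V/def2-TZVP on geometries from B3LYP-D3(BJ)/def2-SVP in the gas phase and a barrier is counted from the separated molecules. This saddle point comes with a barrier of 17.4 kcal/mol above the separated molecules, in electronic energy at ωB97M-V/def2-TZVP//B3LYP-D3(BJ)/def2-SVP in the gas phase.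

Next, the same geometries under the other methods. One set of structures, the saddle point and the minima on both sides as optimised at B3LYP-D3(BJ)/def2-SVP, gives a barrier in electronic energy above the separated molecules in the gas phase of 10.0 kcal/mol at B3LYP-D3(BJ)/def2-SVP, 10.2 kcal/mol at B3LYP-D3(BJ)/6-31G(d), 15.2 kcal/mol at B3LYP-D3(BJ)/def2-TZVP, 13.1 kcal/mol at PBE0-D3(BJ)/def2-TZVP and 17.4 kcal/mol at ωB97M-V/def2-TZVP. For the shifts, my reference is the method that produced the geometries. Keep the functional and change the basis: set against B3LYP-D3(BJ)/def2-SVP, B3LYP-D3(BJ)/6-31G(d)//B3LYP-D3(BJ)/def2-SVP moves the barrier, counted from the separated molecules, by 0.2 kcal/mol: the two values count as about the same; both barriers are in electronic energy in the gas phase. Same functional, the other basis: set against B3LYP-D3(BJ)/def2-SVP, B3LYP-D3(BJ)/def2-TZVP//B3LYP-D3(BJ)/def2-SVP raises the barrier, counted from the separated molecules, by 5.2 kcal/mol; both barriers are in electronic energy in the gas phase. Changing the functional as well, set against B3LYP-D3(BJ)/def2-SVP, PBE0-D3(BJ)/def2-TZVP//B3LYP-D3(BJ)/def2-SVP raises the barrier, counted from the separated molecules, by 3.1 kcal/mol; both barriers are in electronic energy in the gas phase.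

Last, where the step leads. The path has a reaction energy that comes to -32.8 kcal/mol between the minima at the two ends of the path, in electronic energy at B3LYP-D3(BJ)/def2-SVP in the gas phase. The step ends with a reaction energy that comes to -38.1 kcal/mol between the minima at the two ends of the path, in electronic energy at ωB97M-V/def2-TZVP//B3LYP-D3(BJ)/def2-SVP in the gas phase.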